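Two bonds have to be made in `COC(=O)[C:9]#[N+:8][N-:4]C.CC[C:2]#[CH:6]>>CC[c:2]1[n:4](C)[n:8][c:9](C(=O)OC)[cH:6]1`: C9-C6 and N4-C2. C2 carries the ethyl group and C6 carries a hydrogen, while C9 bears the ester group and N4 the methyl group. On the left, C9-N8 and C6-C2 are drawn as triple bonds. On the right, both stand in a five-membered ring, and N8-N4 and the two new bonds complete that ring. The step drawn here, read from left to right, is a 1,3-dipolar cycloaddition of a nitrile imine to an alkyne.

Where do the structures of this step come from? The saddle point and the minima on both sides were optimised at B3LYP-D3(BJ)/def2-SVP in the gas phase. At the saddle point the reacting atoms C2, N4, N8, C9 and C6 form a ring of five atoms. Every other level named here is a single point on those same structures, and only the level of the energy differs from one number to the next.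

That leaves three questions open. How high is the barrier at the geometry's own level? How far does the number differ at each of the other levels? And how far apart do the two sides of the reaction lie, level by level?

One convention covers the energies from here on: unless something else is named, an energy here is an electronic energy at B3LYP-D3(BJ)/def2-SVP in the gas phase and a barrier is counted from the separated molecules.

The shifts come ahead of the barriers themselves. The first level to ask about is B3LYP/6-31G(d). With B3LYP-D3(BJ)/def2-SVP as the reference, B3LYP/6-31G(d)//B3LYP-D3(BJ)/def2-SVP gives a barrier, counted from the separated molecules, that is 4.9 kcal/mol higher, in electronic energy in the gas phase.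

Next stands B3LYP/def2-SVP, which carries the name of the geometry's level with the dispersion term taken away. What is that term worth at this saddle point? At B3LYP-D3(BJ)/def2-SVP, in electronic energy, the D3(BJ) dispersion term lowers the barrier, counted from the separated molecules, by 5.8 kcal/mol.

The remaining level has both another functional and another basis set, M06-2X/def2-TZVP. With B3LYP-D3(BJ)/def2-SVP as the reference, M06-2X/def2-TZVP//B3LYP-D3(BJ)/def2-SVP gives a barrier, counted from the separated molecules, that is 6.8 kcal/mol higher, in electronic energy in the gas phase.

Now the barriers, in the same order, beginning with the reference. The calculation arrives at a 3.3 kcal/mol barrier in electronic energy above the separated molecules at B3LYP-D3(BJ)/def2-SVP in the gas phase. The next entry in the series is an 8.2 kcal/mol barrier in electronic energy above the separated molecules at B3LYP/6-31G(d)//B3LYP-D3(BJ)/def2-SVP in the gas phase. Then comes a 9.1 kcal/mol barrier in electronic energy above the separated molecules at B3LYP/def2-SVP//B3LYP-D3(BJ)/def2-SVP in the gas phase. The series closes with a 10.1 kcal/mol barrier in electronic energy above the separated molecules at M06-2X/def2-TZVP//B3LYP-D3(BJ)/def2-SVP in the gas phase.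

How far apart do the two ends lie? One end holds the separate molecules `C[N-][N+]#CC(=O)OC` and `C#CCC`, and the other holds `CCc1cc(C(=O)OC)nn1C`. The geometry's own level assigns the step a reaction energy of -113.9 kcal/mol in electronic energy between the separate, relaxed molecules of the two sides at B3LYP-D3(BJ)/def2-SVP in the gas phase. The series continues with a reaction energy of -107.2 kcal/mol in electronic energy between the separate, relaxed molecules of the two sides at B3LYP/6-31G(d)//B3LYP-D3(BJ)/def2-SVP in the gas phase. After that stands a reaction energy of -106.8 kcal/mol in electronic energy between the separate, relaxed molecules of the two sides at B3LYP/def2-SVP//B3LYP-D3(BJ)/def2-SVP in the gas phase. The remaining single point yields a reaction energy of -112.3 kcal/mol in electronic energy between the separate, relaxed molecules of the two sides at M06-2X/def2-TZVP//B3LYP-D3(BJ)/def2-SVP in the gas phase.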